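Look at what sits on the reacting atoms in `C[C:9](=O)[O:2]/[CH:4]=[CH:6]\[CH:8]=[N:5]\c1ccc(Br)cc1>>C[C:9](=O)[N:5](c1ccc(Br)cc1)/[CH:8]=[CH:6]\[CH:4]=[O:2]`. O2 carries an acetyl group through C9, so C9 is the carbonyl carbon of an ester, with its own doubly bonded oxygen and a methyl group. On its other side, O2 is bonded to C4, a vinylic carbon with one hydrogen. At the other end of the chain stands N5, an imine nitrogen, double-bonded to C8 and carrying a phenyl ring with bromine para to the nitrogen. Between O2 and N5 you find three carbons, C4, C6 and C8, each with one hydrogen. C4 and C6 share a double bond; C6 and C8 share a single bond. No atom bears a formal charge.

What does the right-hand side ask of these atoms? You find the acetyl group on N5, and O2 is now the oxygen of an aldehyde group at C4. So N5-C9 forms and O2-C9 breaks: one new bond, one bond lost, both at C9. And the double bonds? Walk along the chain from nitrogen to oxygen. N5-C8 drops to a single bond, C8-C6 rises to a double bond, C6-C4 drops to a single bond, and C4-O2 rises to a double bond. What is N5 in the product? It carries three carbons, C9, C8 and a ring carbon, and with the acetyl group on it, it is an amide nitrogen. Does anything enter or leave? Nothing does: the two sides are isomers, and the phenyl ring and its bromine keep all their bonds. The step runs through one saddle point, with a minimum on each side. How high is that saddle point?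

Each number in a solvent rests on single points at the gas-phase geometries, in electronic energy at B3LYP-D3(BJ)/def2-SVP, and is set against the gas phase; the barrier is counted from the minimum at the reactant end of the path; up to 0.5 kcal/mol counts as about the same. The calculation gives the acetyl shift a barrier of 9.2 kcal/mol in the gas phase. With the conductor-like model, acetonitrile lowers the barrier by 0.8 kcal/mol; toluene lowers it by 0.4 kcal/mol: the second counts as about the same as in the gas phase. With SMD, acetonitrile lowers the barrier by 0.7 kcal/mol; toluene lowers it by 0.3 kcal/mol: the second counts as about the same as in the gas phase. For each solvent the two continuum models, the conductor-like one and SMD, give barriers within 0.5 kcal/mol of each other. Charges are IAO charges. The labelled atoms are O2 and N5, the acetyl carbon C9, and the chain carbons C4, C6 and C8: at C9, N5-C9 forms and O2-C9 breaks, and along the chain N5-C8 and C6-C4 drop to single bonds and C8-C6 and C4-O2 rise to double bonds. The labelled atoms bear about as much charge, whatever its sign, at the transition state as at the reactant end of the path. Take 100 steps computed alike whose labelled atoms bear about as much charge, signs aside, at the transition state: acetonitrile in the conductor-like model lowers the barrier in 54 of them, leaves it about the same in 33 and raises it in 13; this step is among the 54 with the lower barrier; in SMD acetonitrile lowers this step's barrier.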